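`CC(C)(C)/[CH:9]=[C:3](\C)[CH+][CH:4]=[CH2:5]`

The bonds to look at are C5-C9, C5-C4 and C3-C9, in this step: `CC(C)(C)/[CH:9]=[C:3](\C)[CH+][CH:4]=[CH2:5]>>CC(C)(C)[C@H:9]1[CH2:5][CH+:4]C=[C:3]1C`. The step drawn here, read from left to right, is a 4 pi electrocyclic ring closure of a pentadienyl cation. The reactant is an open chain of five carbons with a positive charge, drawn on the middle carbon, which bears one hydrogen and carries no label. On one side of that carbon stands C4, which bears one hydrogen and is double-bonded to C5, a plain methylene end with two hydrogens. On the other side stands C3, which bears a methyl group and is double-bonded to C9. C9 carries one hydrogen and a tert-butyl group. The two ends of the chain are therefore quite different to look at: C5 has no substituent at all, and C9 has the tert-butyl group on it. C5-C9 is the new bond, a carbon-carbon single bond joining those two ends. Nothing has to be broken outright in the drawing. Two double bonds give way instead: C5-C4 drops to a single bond, and C3-C9 drops to a single bond. In the product all five chain carbons stand in a five-membered ring, closed through C5-C9. C5 is now a ring methylene. C9 is a stereocentre with its hydrogen and its tert-butyl group, and it is bonded to C3, which keeps its methyl group and has a new double bond to the unlabelled carbon that held the charge in the reactant. The positive charge is now drawn on C4, which still bears its one hydrogen.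

Electronic energies in the gas phase, barriers from the reactant at its lowest located minimum; both levels on geometries from B3LYP-D3(BJ)/def2-SVP. At B3LYP/def2-SVP this step's barrier is 11.6 kcal/mol, at B3LYP-D3(BJ)/def2-SVP 8.7 kcal/mol: a move by -2.9 kcal/mol. The 188 steps of its class computed alike show -1.3 kcal/mol in the median for that change, eight of ten between -2.4 kcal/mol and -0.2 kcal/mol: this step lies under the lower end of that span. What to allow for on a next step of this class computed alike: 1.1 kcal/mol around the barrier at B3LYP/def2-SVP with the class's median added, as in eight of ten or more of these steps. For this step the sum did not come within the allowance: 10.3 kcal/mol, 1.6 kcal/mol from its barrier at B3LYP-D3(BJ)/def2-SVP; taken as it is, the barrier at B3LYP/def2-SVP misses that at B3LYP-D3(BJ)/def2-SVP by 2.9 kcal/mol; this step is itself among the 188 steps counted.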